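`[Pd+:2](<-[OH:5][B-:3]([c:4]1ccc(cc1)F)(O)O)([c:1]1c2ccc(cc2[nH]c1CNC(=O)CC)OC)<-[P:6](c1ccccc1)(c1ccccc1)c1ccccc1`

The indolyl group is bound to Pd2 through C1, and the fluorophenyl group is bound to B3 through C4, with its fluorine para to C4. The step starts from a cationic palladium complex of a trihydroxy aryl borate: `[Pd+:2](<-[OH:5][B-:3]([c:4]1ccc(cc1)F)(O)O)([c:1]1c2ccc(cc2[nH]c1CNC(=O)CC)OC)<-[P:6](c1ccccc1)(c1ccccc1)c1ccccc1>>[Pd:2](<-[P:6](c1ccccc1)(c1ccccc1)c1ccccc1)([c:1]1c(CNC(=O)CC)[nH]c2c1ccc(OC)c2)([c:4]1ccc(F)cc1)<-[OH:5][B:3](O)O` What happens here is an aryl transfer from boron to palladium (a transmetalation). Pd2 carries triphenylphosphine through P6. Of the hydroxyl groups on B3, the one at O5 gives both electrons to Pd2. The indole also carries a methoxy group and, beside C1, a methylene linked to a propionyl amide. C4 already touches Pd2 at the start, though the drawing shows no bond between the two. Both energies and geometries come from OrbMol v2, a neural network potential.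

The forecaster read Pd2 as a cationic square-planar center, with P6 opposite the open site and O5 opposite C1. The ring through Pd2, O5, B3 and C4 looked already formed and little reorganization seemed necessary, so the step appeared to be mainly a shift of the sigma pair of C4-B3 onto the electrophilic metal, over a small barrier. In this view, ring strain and the strongly donating phosphine kept that barrier from vanishing, while the para fluorine and the electron-rich indolyl each nudged it up a little. The forecaster judged the reaction clearly downhill, as the charge separation inside the complex collapsed, a strong palladium-aryl bond formed, and the strained borate became neutral boric acid. The weak hold of that acid through O5, opposite the donating C1, and the loss of C4-B3 counted against this gain. With an early-to-middle saddle point on an exothermic path, the forecaster pictured C4-B3 stretching moderately and the contact between Pd2 and C4 tightening short of its final length.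

The bond Pd2-C4 is completed, and C4-B3 is lost. The distances below trace the route from the first minimum through the transition state to the second minimum. Pd2-C4 comes to 2.15 Å at the saddle, against 2.36 Å in the first minimum and 2.06 Å in the second minimum. On the forming bond at the transition state the forecaster named 2.25 Å, which is 0.10 Å too long. C4-B3 goes from 1.65 Å in the first minimum to 2.02 Å at the saddle point. The guess for the breaking bond at the saddle point, 1.82 Å, ended up 0.20 Å too short. Pd2-O5 passes from 2.12 Å in the first minimum to 2.15 Å at the saddle. At the transition state B3-O5 comes to 1.48 Å; it is 1.55 Å in the first minimum and 1.39 Å in the second minimum. In the first minimum the angle Pd2-C4-B3 is 85°, at the transition state 76°. At the saddle point C4 stands opposite P6, and O5 opposite C1. The angle P6-Pd2-C4 is 175° at the saddle and 178° in the second minimum. The potential approximates ωB97M-V in def2-TZVPD. The energy profile runs along these same geometries. Barriers count from the starting form, as gas-phase electronic energy. The path passes a saddle point 12.1 kcal/mol above the start. The path started from one starting conformer. The forecast of 9.0 kcal/mol for the barrier lay 3.1 kcal/mol too low. Counted from the start, the final form is 8.5 kcal/mol lower, which leaves a return barrier of 20.6 kcal/mol. The guess of -19.0 kcal/mol for the end minus the start ended up 10.5 kcal/mol too low. No further arrangement of the groups round palladium was computed.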